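One bond has to be made and one has to be broken in `CO[C:2]([O:5][CH2:6][C:1](OC(C)(C)C)=[CH2:3])=[S:9]>>CO[C:2](=[O:5])[S:9][CH2:3][C:1](OC(C)(C)C)=[CH2:6]`: S9-C3 forms and O5-C6 breaks. The left side is `C=C(COC(=S)OC)OC(C)(C)C` and the right side is `C=C(CSC(=O)OC)OC(C)(C)C`. The step drawn here, read from left to right, is a concerted [3,3] rearrangement of an O-allylic thiono compound to the S-allylic thiolo compound.

Start with the left-hand molecule and walk along its chain. C2 carries a methoxy group, a double bond to the sulfur S9 and a single bond to the oxygen O5. O5 is joined to the methylene carbon C6, C6 is joined to C1, and C1 has a double bond to the terminal methylene carbon C3. That gives a three-carbon unit, C6, C1 and C3, with C1 in the middle. C1 carries a tert-butoxy group, attached through that group's oxygen. C6 and C3, the two ends of the unit, each carry two hydrogens. At the other end of the molecule, S9 and O5 both sit on C2, and the methoxy group stands on that same carbon.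

Now walk through the changes. The new bond S9-C3 joins the sulfur to the open end of the three-carbon unit, and O5-C6 is lost at the opposite end. Two more bonds have to change to keep the valences right on each side. At C2, S9-C2 drops to a single bond and C2-O5 rises to a double bond, so C2 becomes a carbonyl carbon, holding O5 as its carbonyl oxygen, S9 as a single-bonded sulfur, and the methoxy group. In the three-carbon unit, C1-C3 drops to a single bond and C6-C1 rises to a double bond, so C6 becomes the terminal methylene carbon and C3 becomes the methylene carbon on sulfur.

The tert-butoxy group stays on C1 and the methoxy group stays on C2 throughout, and the drawing changes neither of their bonds. At the saddle point, the reacting atoms S9, C2, O5, C6, C1 and C3 form a ring of six atoms, and its shape is a chair.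

At B3LYP-D3(BJ)/def2-SVP in the gas phase: electronic energies, counted from the minimum at the reactant end of the path; a bond's progress is the share made of its change in Wiberg bond order between the path's two ends. 28.1 kcal/mol is the barrier, -10.3 kcal/mol the reaction energy. The saddle point in numbers: S9-C3 2.61 Å (bond order 0.28) and O5-C6 1.98 Å (bond order 0.36). At the saddle point the two forming and breaking bonds have come 44% of their way on the mean; its class, 205 steps computed alike, has a median of 42%, with eight of ten from 40% to 44%: this step lies at the upper edge of that span, within a point of its end. Cut in two at their median reaction energy, -11.7 kcal/mol, these steps part so: the more downhill half has its saddle points at a median of 41%, the other half at 43%: 2 points apart, the more downhill half the less far along, but step by step the tie is weak (a correlation of +0.47 between reaction energy and progress; under +0.50): in this class the two halves do not part clearly; this step is of the less downhill half. Beside two other classes computed alike, from the most downhill on, each with its median reaction energy and the median of how far the bonds have come at its saddle points: 259 steps of the kind a loss of carbon dioxide from a dioxazolone to an isocyanate (the Lossen type): -46.1 kcal/mol, 45%; this step's own class, 205 steps: -11.7 kcal/mol, 42%; 117 steps of the kind a four-centre beta-elimination of a 2-substituted ethylsilane: -7.2 kcal/mol, 54%. Of every 100 steps of this step's class 0 have the bond in S9-C3's place further along at the saddle point, 77 the one in O5-C6's place, and in 23 the two are level or no call can be made; in this step O5-C6 is the further along. Eight of ten or more of the steps of this step's class keep within 2 points of its median; allow for as much on a next step of the class.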